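What is the barrier of the step `CC(=O)[C:7]#[N+:9][S-:6].COC(=O)[C:2]#[C:3]C(F)(F)F>>COC(=O)[c:2]1[c:7](C(C)=O)[n:9][s:6][c:3]1C(F)(F)F`, and what does that number depend on? In `CC(=O)[C:7]#[N+:9][S-:6]`, C7 carries the acetyl group and is joined by a triple bond to N9, and N9 carries the terminal S6. In `COC(=O)[C:2]#[C:3]C(F)(F)F`, C2 carries the ester group and C3 carries the trifluoromethyl group. The new bonds are C7-C2 and S6-C3. C7-N9 and C2-C3 are triple bonds as drawn. The product `COC(=O)c1c(C(C)=O)nsc1C(F)(F)F` has a five-membered ring.

The step drawn here, read from left to right, is a 1,3-dipolar cycloaddition of a nitrile sulfide to an alkyne.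

The forecaster reasoned that the ester and the trifluoromethyl group leave the alkyne electron poor, so its empty orbital should lie low. The forecaster expected the filled orbital of the dipole to meet that empty orbital. The acetyl group on C7 should counteract this slightly. The forecaster judged the nitrile sulfide a high-energy dipole that should react readily. The forecaster reasoned that the step trades two pi bonds for two sigma bonds and that the charge separation of the dipole is quenched, so the reaction energy should be strongly negative. The new ring of the product should add stabilisation to that.

For the numbers that follow, energies are given in electronic energy at ωB97M-V/def2-TZVP//B3LYP-D3(BJ)/def2-SVP in the gas phase, unless something else is named, and a barrier is counted from the separated molecules. The reference value for this step is a barrier of 2.6 kcal/mol in electronic energy above the separated molecules at ωB97M-V/def2-TZVP//B3LYP-D3(BJ)/def2-SVP in the gas phase. The blind forecast of 9.0 kcal/mol for the barrier in electronic energy above the separated molecules at ωB97M-V/def2-TZVP//B3LYP-D3(BJ)/def2-SVP in the gas phase was 6.4 kcal/mol too high.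

Now the kind of energy. Next in line stands a barrier of 3.2 kcal/mol in electronic energy with zero-point energy above the separated molecules at ωB97M-V/def2-TZVP//B3LYP-D3(BJ)/def2-SVP in the gas phase. The thermal correction then gives a barrier of 2.9 kcal/mol in enthalpy above the separated molecules at ωB97M-V/def2-TZVP//B3LYP-D3(BJ)/def2-SVP in the gas phase. The next kind of barrier is the one that enters the rate constant of a step. The calculation places a barrier of 17.0 kcal/mol in free energy (harmonic, 1 atm) above the separated molecules at ωB97M-V/def2-TZVP//B3LYP-D3(BJ)/def2-SVP in the gas phase. Treating the low modes after Grimme yields a barrier of 17.5 kcal/mol in free energy (low modes after Grimme, 1 atm) above the separated molecules at ωB97M-V/def2-TZVP//B3LYP-D3(BJ)/def2-SVP in the gas phase. A change of standard state leads to a barrier of 15.1 kcal/mol in free energy (harmonic, 1 M) above the separated molecules at ωB97M-V/def2-TZVP//B3LYP-D3(BJ)/def2-SVP in the gas phase. Both changes at once lead to a barrier of 15.6 kcal/mol in free energy (low modes after Grimme, 1 M) above the separated molecules at ωB97M-V/def2-TZVP//B3LYP-D3(BJ)/def2-SVP in the gas phase.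

All of these count from the separated molecules. Beside them stands a barrier of 10.1 kcal/mol in electronic energy above the complex of the two partners at ωB97M-V/def2-TZVP//B3LYP-D3(BJ)/def2-SVP in the gas phase. From the same zero, the calculation also has a barrier of 11.0 kcal/mol in free energy (harmonic, 1 M) above the complex of the two partners at ωB97M-V/def2-TZVP//B3LYP-D3(BJ)/def2-SVP in the gas phase.

Where does the step lead? The path has a reaction energy in electronic energy between the minima at the two ends of the path at ωB97M-V/def2-TZVP//B3LYP-D3(BJ)/def2-SVP in the gas phase that comes to -89.9 kcal/mol. The geometry method has a reaction energy in electronic energy between the minima at the two ends of the path at B3LYP-D3(BJ)/def2-SVP in the gas phase that comes to -78.6 kcal/mol. The step has a reaction energy in electronic energy between the separate, relaxed molecules of the two sides at ωB97M-V/def2-TZVP//B3LYP-D3(BJ)/def2-SVP in the gas phase that comes to -97.4 kcal/mol. The blind forecast of -61.0 kcal/mol for the reaction energy in electronic energy between the separate, relaxed molecules of the two sides at ωB97M-V/def2-TZVP//B3LYP-D3(BJ)/def2-SVP in the gas phase was 36.4 kcal/mol too high.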